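Faced with `c1(CNC(=O)c2c[n:1]c3n(c2=O)ccc(c3)C)ccc(F)cc1.c1(F)ccc(cc1)[CH2:4][Br:5]>>c1([CH2:4][n+:1]2c3cc(C)ccn3c(=O)c(c2)C(=O)NCc2ccc(cc2)F)ccc(F)cc1.[Br-:5]`, the forecaster reasoned that N1 would attack C4 from the back and drive out bromide in one displacement. The drawn structures fix what changes: N1-C4 forms and C4-Br5 breaks. N1 is a ring nitrogen of the fused bicycle, and C4 is the methylene carbon between Br5 and a ring with a para fluorine. The substrate also carries a methyl group, a ring carbonyl and a carboxamide whose nitrogen bears a second fluorobenzyl group. Two neutral molecules stand on the left, and a cation and a bromide ion stand on the right.

The forecaster argued that this separation of charge should make the barrier costly. N1 was expected to be a moderate nucleophile, since the bridgehead nitrogen should donate density while the ring carbonyl and the carboxamide should pull it away. The benzylic carbon was expected to help, because the neighbouring ring should stabilise a nearly planar, cation-like C4 at the saddle point. The forecaster reasoned that the barrier should fall below that of a simple alkyl bromide, and that both partial bonds should be somewhat longer. Bromide was thought to be a good leaving group that would gain little beyond its attraction to the developing cation. The forecaster assumed that weak contacts between the partners would be partly given up to reach a collinear arrangement, and that this would raise the barrier. The forecaster concluded that C4-Br5 should be well stretched at the transition state, and it guessed a value for N1-C4, for C4-Br5 and for the barrier.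

The step is a halide displacement at carbon by a pyridine-type ring nitrogen.

The origin of structures and energies is OrbMol v2, a neural network potential.

Throughout, barriers start from the complex of both partners, in gas-phase electronic energy, unless noted.

The calculation gives a barrier of 40.0 kcal/mol. The barrier rests on a single initial conformer.

The blind forecast of 25.0 kcal/mol for the barrier was 15.0 kcal/mol too low.

In reading how far the two bonds have changed, Wiberg bond orders and charges were taken from GFN2-xTB. The two changing bonds carry a bond order of 0.41 for N1-C4 at the saddle point and a bond order of 0.41 for C4-Br5.

For scale, the optimised structures have C4-Br5 at 1.96 Å at the start of the path and N1-C4 measuring 1.49 Å at the product end of the path. The new bond shows an N1-C4 distance of 1.91 Å in the transition structure.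

The guess of 2.08 Å for N1-C4 ended up 0.17 Å too long.

On the bromide side the computed geometry has C4-Br5 at 2.61 Å in the transition state.

The guess of 2.60 Å for C4-Br5 ended up 0.01 Å too short. The potential imitates ωB97M-V in def2-TZVPD.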